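`O=[C:8]1[CH2:3]/[C:2](=C\c2ccncc2)[O:1]1>>O=[C:8]=[O:1].C(c1ccncc1)=[C:2]=[CH2:3]`

`O=[C:8]1[CH2:3]/[C:2](=C\OC(F)(F)F)[O:1]1>>O=[C:8]=[O:1].FC(F)(F)OC=[C:2]=[CH2:3]`

As drawn, from left to right, either reaction is a loss of carbon dioxide from a 4-alkylidene beta-lactone to an allene.

The 4-pyridyl member and the trifluoromethoxy member share one reacting core. Each reactant contains a four-membered ring of three carbons and one oxygen. Around that ring, O1 is bonded to C2 and to the carbonyl carbon C8, and the methylene carbon C3 links C8 to C2. Outside the ring, C2 carries a double bond to a carbon that bears one hydrogen and the varied group. In both reactions two ring bonds break, C3-C8 and O1-C2, and no bond forms between atoms that were apart. C3-C2 rises to a double bond, and C8-O1 rises to a double bond. C8 departs with its two oxygens as carbon dioxide, while C2 and C3 pass into the other product, an allene with C2 as its central carbon. The one change lies on the outer alkene carbon. In the 4-pyridyl member the group there is a six-membered ring with one nitrogen, joined through the carbon opposite that nitrogen. In the trifluoromethoxy member it is an oxygen bound to a carbon with three fluorines. Either group stands on the neighbour of C2, on an atom that neither gains nor loses a bond as drawn. In the allene the group remains on that carbon.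

The barriers are told in electronic energy, in the gas phase; which barrier is the lower is said only for gaps over 1.0 kcal/mol; the two barriers have one kind of zero: the reactant at its lowest located minimum; one set of geometries, from B3LYP-D3(BJ)/def2-SVP, serves both levels.

The 4-pyridyl member comes to a barrier of 49.8 kcal/mol at B3LYP-D3(BJ)/def2-SVP, the trifluoromethoxy member to one of 52.3 kcal/mol, a gap of 2.5 kcal/mol with the 4-pyridyl member as the lower.

At ωB97M-V/def2-TZVP the calculation gives 52.9 kcal/mol for the 4-pyridyl member and 56.0 kcal/mol for the trifluoromethoxy member: the 4-pyridyl member has the lower one, by 3.1 kcal/mol.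

The 4-pyridyl member's barrier moves by +3.1 kcal/mol from B3LYP-D3(BJ)/def2-SVP to ωB97M-V/def2-TZVP, the trifluoromethoxy member's by +3.7 kcal/mol; with its sign, as the trifluoromethoxy member's barrier less the 4-pyridyl member's, the gap reads +2.5 kcal/mol and then +3.1 kcal/mol: a move of 0.6 kcal/mol.

Among 48 counted pairs that 48 reactions of the class form, the median size of a barrier's move is 3.9 kcal/mol, that of a gap's move 0.3 kcal/mol; 0.5 kcal/mol or less holds for eight of ten gaps; among the 35 pairs with a called gap at B3LYP-D3(BJ)/def2-SVP the order is the same at ωB97M-V/def2-TZVP for 32, the other way round for none and too close to call for 3; this pair is among those counted.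

Turning to a further pair of the class, what the gap is at B3LYP-D3(BJ)/def2-SVP serves as the estimate at ωB97M-V/def2-TZVP, and 0.5 kcal/mol is what eight of ten keep within; the barriers themselves move at least twice as far: 3.9 kcal/mol in the median against 0.3 kcal/mol; what is counted is how the change of level carries through a pair, not the error of either level.

Worked on this pair: a move of 0.6 kcal/mol, beyond the 0.5 kcal/mol that eight of ten keep; the 4-pyridyl member has the lower barrier at B3LYP-D3(BJ)/def2-SVP and at ωB97M-V/def2-TZVP alike: the order holds.

How often such an estimate holds was counted on some computed cases of the class; for further cases it may hold less often.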